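Student: When this ketene meets this alkyne, what does the path look like, bond by bond?

Tutor: Let us start with the drawing: `O=[C:8]=[C:1](F)F.Clc1ccccc1C[C:7]#[CH:9]>>O=[C:8]1[C:1](F)(F)[CH:9]=[C:7]1Cc1ccccc1Cl`. On the ketene side, C1 carries two fluorine atoms and is double-bonded to C8, and C8 in turn is double-bonded to oxygen. On the alkyne side, C9 is the terminal carbon and carries one hydrogen. C7 is the inner carbon, and it carries a methylene group, which links it to a benzene ring with a chlorine atom on the ring carbon next to the point of attachment.

Now compare the two sides of the arrow. C1 ends up joined to C9, and C8 ends up joined to C7. Two bonds form, then: C1-C9 and C8-C7. C1-C8 drops to a single bond. C7-C9, triple in the alkyne, is drawn double on the right. The fluorine atoms stay on C1, the oxygen stays on C8, and the methylene group stays on C7. The right-hand molecule carries a four-membered ring.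

As drawn, from left to right, this step is a [2+2] cycloaddition of a ketene with an alkyne to a cyclobutenone.

The drawing leaves open where the top of the path lies, how high it is, and how the two new bonds share the change. To follow that, we need two conventions. Bond orders are Wiberg bond orders in the IAO basis and charges are IAO charges. For the energies, unless something else is named, barriers are counted from the complex of the two partners and given in electronic energy, in the gas phase, at B3LYP-D3(BJ)/def2-SVP.

Where along the path does the transition state lie? The transition state is reached at 17% of the stretch of the path in which the bonds change. How high does the climb to it go? The calculation gives a barrier of 9.2 kcal/mol at B3LYP-D3(BJ)/def2-SVP in the gas phase, in electronic energy, above the complex of the two partners. A second level gives a barrier of 11.5 kcal/mol at ωB97M-V/def2-TZVP//B3LYP-D3(BJ)/def2-SVP in the gas phase, in electronic energy, above the complex of the two partners.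

How far have the two forming bonds come by then? Early or late is judged here by the bond orders: on average the two forming bonds have come 24% of their way at the transition state (early under 40%, late over 60%), which makes it early; the place on the way, in per cent of the stretch, is a second measure. And which of the two is in front there? At the transition state, C1-C9 is less advanced than C8-C7.

Do the bonds change together or one after the other? Along the path C1-C9 lags behind C8-C7. The path runs in two stages through a single transition state, with no minimum between them.

Take C8-C7 now. C8-C7 is half changed at 21% of the stretch of the path in which the bonds change. Look at C8 and C7, and at C1 and C9, at the next stop. 25% into the stretch of the path in which the bonds change, the electronic energy at B3LYP-D3(BJ)/def2-SVP in the gas phase stands at 7.8 kcal/mol above the complex of the two partners; C1-C9 is 2.72 Å long (bond order 0.21), C8-C7 is 1.65 Å long (0.64).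

Stay with C1 and C9 from here. C1-C9 is half changed at 66% of the stretch of the path in which the bonds change. Look once more at C1 and C9, and at C8 and C7. 98% into the stretch of the path in which the bonds change, the electronic energy at B3LYP-D3(BJ)/def2-SVP in the gas phase stands at 28.6 kcal/mol below the complex of the two partners; C1-C9 is 1.64 Å long (bond order 0.91), C8-C7 is 1.49 Å long (0.96).

The point at 98% of that stretch is not the path's end: its energy stands 38.6 kcal/mol above the minimum at the product end of the path. For the step as a whole, the calculation finds a -67.2 kcal/mol reaction energy at B3LYP-D3(BJ)/def2-SVP in the gas phase, in electronic energy, between the minima at the two ends of the path.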